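`CC[S:7]([CH2:5][CH3:6])=[N:8]C(=O)c1cccc(Cl)c1`

The bonds to be made and broken are H6-N8, H6-C6 and C5-S7, as drawn in `CC[S:7]([CH2:5][CH3:6])=[N:8]C(=O)c1cccc(Cl)c1>>[CH2:6]=[CH2:5].CC[S:7][NH:8]C(=O)c1cccc(Cl)c1`. The step drawn here, read from left to right, is a syn elimination of a sulfilimine over five centres, the nitrogen taking the beta hydrogen, giving an alkene and a sulfenamide. The reactant `CC[S:7]([CH2:5][CH3:6])=[N:8]C(=O)c1cccc(Cl)c1` is a neutral molecule built around the sulfur S7, which has three neighbours: two ethyl groups and the nitrogen N8, to which it is drawn with a double bond. One of the two ethyl groups carries the labels of the reaction. Its methylene carbon C5 is bonded to S7, and its methyl carbon C6 bears H6 beside two further hydrogens. N8 bears no hydrogen in the reactant. Its second neighbour is the carbonyl carbon of a benzoyl group, and that group has a chlorine on its benzene ring, meta to the carbonyl carbon. The reacting atoms are linked as a chain in the drawing: H6 to C6, C6 to C5, C5 to S7, S7 to N8. H6-C6 breaks and C5-S7 breaks, while H6-N8 forms and joins the two ends of that chain. C6-C5 rises to a double bond. The products are ethene, `[CH2:6]=[CH2:5]`, with two hydrogens on each of C5 and C6, and the sulfenamide `CC[S:7][NH:8]C(=O)c1cccc(Cl)c1`, in which S7 now has two neighbours, the unlabelled ethyl group and N8, the latter by a single bond, and N8 now bears the former H6 beside the benzoyl group. Harmonic frequencies, geometries and energies all come from B3LYP-D3(BJ)/def2-SVP, gas phase; both barriers are heights above the reactant at its lowest located minimum; throughout this class one molecule passes through the saddle point. No vibration is ever at rest; what all of them keep at absolute zero is the zero-point energy, and its change enters the barrier. This step's correction, -3.8 kcal/mol, is the barrier with zero-point energy, 21.8 kcal/mol, less the electronic barrier, 25.6 kcal/mol. A median correction of -3.7 kcal/mol comes from 95 counted steps of the class; the range -3.9 kcal/mol to -3.5 kcal/mol covers four of five; the step told here lies inside that range. Taking 3.7 kcal/mol off the electronic barrier of each of these steps gave the one with zero-point energy to within 0.2 kcal/mol in at least four cases in five: the margin to keep. Here: 25.6 kcal/mol less 3.7 kcal/mol leaves 21.9 kcal/mol, against 21.8 kcal/mol computed: 0.1 kcal/mol apart, inside the margin. B3LYP-D3(BJ)/def2-SVP puts this step's electronic barrier too low: on the same geometries ωB97M-V/def2-TZVP gives 36.9 kcal/mol.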